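Two bonds are at stake in `CS[C:6](=[S:7])[O:1][c:4]1cccc(-c2cccc(C#N)c2)c1>>CS[C:6]([S:7][c:4]1cccc(-c2cccc(C#N)c2)c1)=[O:1]`: C4-S7 forms and C4-O1 breaks. The step drawn here, read from left to right, is a 1,3 shift of an aryl group from oxygen to sulfur in O-aryl thiono compounds. C4 is a ring carbon, and the drawing moves it from O1 to S7. C6 keeps O1, S7 and its methylsulfanyl group on both sides of the arrow; O1-C6 rises to a double bond and C6-S7 drops to a single bond. The second ring, with its cyano group, stands on the ring that carries C4, and none of its bonds is drawn as changing.

What has to be known next? How high is the saddle point between these two minima? And what does "high" mean here: in which kind of energy, from which zero, by which method? A barrier quoted with those answers missing cannot be checked by anyone. The terms come first: energies are given in electronic energy at ωB97M-V/def2-TZVP//B3LYP-D3(BJ)/def2-SVP in the gas phase and a barrier is counted from the reactant at its lowest located minimum, unless something else is named. With the terms fixed, what is the height? The calculation finds a barrier that comes to 41.4 kcal/mol above the reactant at its lowest located minimum, in electronic energy at ωB97M-V/def2-TZVP//B3LYP-D3(BJ)/def2-SVP in the gas phase.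

How does that figure stand when the structures stay put and only the method changes? Level after level on the same structures (the saddle point and the minima on both sides, from B3LYP-D3(BJ)/def2-SVP), the barrier in electronic energy above the reactant at its lowest located minimum in the gas phase reads 40.5 kcal/mol at B3LYP-D3(BJ)/def2-SVP, 39.5 kcal/mol at B3LYP/6-31G(d), 38.8 kcal/mol at PBE0-D3(BJ)/def2-TZVP, 41.9 kcal/mol at ωB97X-D/def2-TZVP and 41.4 kcal/mol at ωB97M-V/def2-TZVP. Each value can now be held against the method that produced the geometries. Which way does each one move the barrier, and by how much? With B3LYP-D3(BJ)/def2-SVP as the reference, B3LYP/6-31G(d)//B3LYP-D3(BJ)/def2-SVP moves the barrier, counted from the reactant at its lowest located minimum, by no more than 1.0 kcal/mol, in electronic energy in the gas phase: the two values count as about the same. Now the next method. With B3LYP-D3(BJ)/def2-SVP as the reference, PBE0-D3(BJ)/def2-TZVP//B3LYP-D3(BJ)/def2-SVP gives a barrier, counted from the reactant at its lowest located minimum, that is 1.7 kcal/mol lower, in electronic energy in the gas phase. And the third? With B3LYP-D3(BJ)/def2-SVP as the reference, ωB97X-D/def2-TZVP//B3LYP-D3(BJ)/def2-SVP gives a barrier, counted from the reactant at its lowest located minimum, that is 1.4 kcal/mol higher, in electronic energy in the gas phase.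

One question remains for a sceptic: what separates the two ends of the path in energy? The step has a -14.0 kcal/mol reaction energy between the minima at the two ends of the path, in electronic energy at B3LYP-D3(BJ)/def2-SVP in the gas phase. The step shows a -15.1 kcal/mol reaction energy between the minima at the two ends of the path, in electronic energy at ωB97M-V/def2-TZVP//B3LYP-D3(BJ)/def2-SVP in the gas phase.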